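Start with what hangs on the reacting atoms in `N#CC[C:6]#[N+:4][S-:9].C/[N:7]=[CH:3]/CC(F)F>>C[N:7]1[S:9][N:4]=[C:6](CC#N)[C@H:3]1CC(F)F`. C6 carries a cyanomethyl group, N7 carries a methyl group, and C3 carries one hydrogen and a methylene that leads to a carbon with two fluorines. As drawn, from left to right, this step is a 1,3-dipolar cycloaddition of a nitrile sulfide to an imine. This way round is one of two ways in which these two partners could add; calculation alone does not settle which way such partners take in an experiment. The left-hand partner, `N#CC[C:6]#[N+:4][S-:9]`, is a short chain: the cyano group, a methylene, then C6 triple-bonded to N4, with S9 at the end. N4 is drawn with a plus charge and S9 with a minus charge. The other partner, `C/[N:7]=[CH:3]/CC(F)F`, has C3 double-bonded to N7. The right side of the arrow shows one molecule, `C[N:7]1[S:9][N:4]=[C:6](CC#N)[C@H:3]1CC(F)F`, a five-membered ring holding one sulfur, two nitrogens and two carbons. Two new bonds make that ring: C6-C3 forms between the two carbons, and S9-N7 forms between the sulfur and the imine nitrogen. No drawn bond is gone outright. C3-N7 drops to a single bond. C6-N4, triple on the left, is drawn double on the right. The drawn charges on N4 and S9 are gone in the product. C3 is now a stereocentre, drawn with a defined configuration. One set of geometries, optimised at B3LYP-D3(BJ)/def2-SVP, serves both levels; the energies are electronic, in the gas phase; by reaction energy is meant the difference between the separate, relaxed molecules of the two sides. For this step the calculation gives a reaction energy of -36.0 kcal/mol at B3LYP-D3(BJ)/def2-SVP and of -45.1 kcal/mol at ωB97M-V/def2-TZVP; the shift is -9.1 kcal/mol. Within the class, over 69 counted steps, the same change of level shifts the reaction energy by -5.4 kcal/mol in the median, by -6.8 kcal/mol to -4.4 kcal/mol in eight of ten; this step, not one of those counted, lies under that span. For a further step of this class, its reaction energy at B3LYP-D3(BJ)/def2-SVP less 5.4 kcal/mol stands for the one at ωB97M-V/def2-TZVP, give or take 1.4 kcal/mol, that span's farthest reach from its median; that margin is on the change of level alone. For this step the rule yields -36.0 kcal/mol less 5.4 kcal/mol, that is -41.4 kcal/mol; the calculation at ωB97M-V/def2-TZVP has -45.1 kcal/mol, 3.7 kcal/mol away, outside the margin.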